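I start with what is drawn. The reactant is `[H]/N=C(\C=O)NC(=O)O`, with labels `[H]/N=[C:9](/N[C:6](O)=[O:7])[CH:1]=O`. C9 is the imine carbon. It carries three things: the imine nitrogen with its hydrogen, the formyl carbon C1, and an amine nitrogen. That nitrogen leads on to C6. C6 is the carbon of a carbamic acid group, with a hydroxyl group and the carbonyl oxygen O7.

Now the product, `[H]/N=[C:9]1/N[C:6]1(O)[O:7][CH:1]=O`. The formyl group sits on O7. C6 and C9 are joined, and with the nitrogen between them they make a three-membered ring. The imine stays outside that ring, on C9.

I list the changes. C9-C1 breaks. C1-O7 forms. C6-C9 forms. C6-O7 drops to a single bond. The reacting atoms C1, C9, C6 and O7 make a ring of four atoms at the saddle point.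

What would one expect from the structures alone? The forecaster reasoned that O7 would attack the formyl carbon as the opening move. It thought that C1 would take on tetrahedral character and that only then would C9-C1 let go. So C1-O7 was expected to change before C9-C1. The forecaster pictured the ring closure through C6-C9 as a separate motion that would come after the saddle point, so it expected two stages through one saddle. The forecaster judged the small-ring product to be costly, so the transition state should lie late. It argued that cleaving a carbon-carbon bond with no help from acid or anion should be expensive, and it guessed a barrier on those grounds.

Now I walk the path. I need conventions. For the energies, what follows is electronic energy at B3LYP-D3(BJ)/def2-SVP in the gas phase wherever nothing else is named, with each barrier counted from the minimum at the reactant end of the path. For the bonds, by bond order is meant the Wiberg bond order in the IAO basis, by charge the IAO charge.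

I begin at the reactant end and look at the three distances around C1, C9 and C6. The calculation finds that at 1% of the stretch of the path in which the bonds change the electronic energy at B3LYP-D3(BJ)/def2-SVP in the gas phase is 27.7 kcal/mol above the minimum at the reactant end of the path, with C6-C9 at 2.22 Å (bond order 0.02), C1-O7 at 2.21 Å (0.09), C9-C1 at 1.62 Å (0.87).

Next I go to the top and look at the same three bonds. There, at 55% of that stretch the energy is 94.6 kcal/mol, with C6-C9 at 1.84 Å (bond order 0.37), C1-O7 at 1.57 Å (0.65), C9-C1 at 2.18 Å (0.28).

Where on the path is the top? The transition state comes at 55% of the stretch of the path in which the bonds change. On the position of the saddle point: the blind forecast that the transition state would be late does not hold: judged by how far the bond changes have come, the transition state is central.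

Which of the two bonds at C9 has come further there? In the computed bond orders, at the transition state, C9-C1 is further along than C6-C9.

Where does each bond pass its midpoint? I take the breaking bond: C9-C1 reaches half of its change at 46% of the stretch of the path in which the bonds change. For the bond to oxygen, C1-O7 reaches half of its change at 51% of that stretch. For the ring bond, C6-C9 reaches half of its change at 58% of that stretch.

As to the sequence, the blind forecast that C1-O7 would change before C9-C1 along the path stays open: the calculation does not settle it.

The forecast that the path would run in two stages does not hold: the path has a single stage.

How high is the climb? The path's own top corresponds to a 94.6 kcal/mol barrier in electronic energy above the minimum at the reactant end of the path at B3LYP-D3(BJ)/def2-SVP in the gas phase. A single-point energy on the same geometries yields a 92.8 kcal/mol barrier in electronic energy above the minimum at the reactant end of the path at ωB97M-V/def2-TZVP//B3LYP-D3(BJ)/def2-SVP in the gas phase.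

Regarding the height, the blind forecast of 56.0 kcal/mol for the barrier in electronic energy above the minimum at the reactant end of the path at B3LYP-D3(BJ)/def2-SVP in the gas phase came out 38.6 kcal/mol too low.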